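`N#C[C:2]([CH:6]=[CH2:1])=[CH2:4].C[C:7](C1CC1)=[S:8]`

Which bonds have to be made and broken between C1, C4, C7 and S8 can be read off `N#C[C:2]([CH:6]=[CH2:1])=[CH2:4].C[C:7](C1CC1)=[S:8]>>C[C@:7]1(C2CC2)[CH2:1][CH:6]=[C:2](C#N)[CH2:4][S:8]1`. The step drawn here, read from left to right, is a hetero-Diels-Alder reaction of a diene with a thiocarbonyl compound. C1-C7 and C4-S8 are the two bonds that have to be made, each a new single bond joining the two molecules. The diene is `N#C[C:2]([CH:6]=[CH2:1])=[CH2:4]`: a chain of four carbons, C1, C6, C2 and C4, with methylene ends at C1 and C4, one hydrogen on C6 and the cyano group on C2. The thiocarbonyl compound is `C[C:7](C1CC1)=[S:8]`: C7 carries a methyl group and a cyclopropyl group besides its double bond to S8, and S8 has no other partner. The breaking falls on double bonds: C1-C6 drops to a single bond, C2-C4 drops to a single bond, and C7-S8 drops to a single bond, while C6-C2 rises to a double bond. The product `C[C@:7]1(C2CC2)[CH2:1][CH:6]=[C:2](C#N)[CH2:4][S:8]1` has a new six-membered ring of five carbons and one sulfur. C7 is now a stereocentre bearing the methyl group, the cyclopropyl group, C1 and S8, and S8 now links C7 and C4. Geometries from B3LYP-D3(BJ)/def2-SVP; on them electronic energies in the gas phase, barriers from the separated molecules. From M06-2X/def2-TZVP to ωB97M-V/def2-TZVP this step's barrier goes from 13.6 kcal/mol to 14.5 kcal/mol: by +0.9 kcal/mol. In its class 148 steps are computed alike, median move +0.6 kcal/mol; eight of ten are found in the span from -0.5 kcal/mol to +1.2 kcal/mol: this step lies inside that span. The class's median move, +0.6 kcal/mol, is smaller than the allowance, so it is the allowance that counts; for a next step computed alike, put the ωB97M-V/def2-TZVP barrier at the M06-2X/def2-TZVP barrier plus the class's median, allowance 1.1 kcal/mol: eight of ten or more of the steps counted came within the allowance. Before anything is added, this step's two barriers stand 0.9 kcal/mol apart; the sum with the median, 14.2 kcal/mol, is 0.3 kcal/mol off, within the allowance. The 148 steps counted do not include this step.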